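Question: for the ring closure `C/[CH:6]=[CH:1]/N.C[C:7](C)=[NH:2]>>C[C:7]1(C)[NH:2][CH:1](N)[CH:6]1C`, what would one forecast from the structures alone for the barrier, the two forming bonds and the position of the transition state, and what does the calculation give?

The forecaster thought at once of a thermal closure of four reacting atoms, which it reasoned to be electronically unfavourable when both new bonds form evenly. It expected a costly saddle point at which the two new bonds would be unequal. The forecaster reasoned that the amino group next to C1 pushes electron density onto C6, and that C7 of the imine would be the electrophilic carbon. The contact between C7 and C6 should therefore be the tighter of the two. The forecaster pictured positive charge building on C1, which it thought the amino group would stabilise, and negative charge gathering on N2. The distance between N2 and C1 was expected to be the longer one. The forecaster argued that the methyl groups on C7 and C6 and the small ring would add to the cost, and that the amino group could moderate it only in part. The forecaster judged that an advanced carbon-carbon bond and an unadvanced nitrogen-carbon bond would average out, and it concluded that the transition state would be central.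

Now the structures as drawn. The reactants are the enamine `C/[CH:6]=[CH:1]/N` and the imine `C[C:7](C)=[NH:2]`; the product is the single molecule `C[C:7]1(C)[NH:2][CH:1](N)[CH:6]1C`. C7-C6 forms and N2-C1 forms, so a ring of four atoms closes. C1-C6 drops to a single bond, and C7-N2 drops to a single bond. C7 carries two methyl groups, C6 carries one, and C1 carries the amino group.

At the saddle point the four reacting atoms form a ring, and the calculation gives 1.97 Å for C7-C6 and 2.27 Å for N2-C1 at the transition state. To put the bonding into numbers a convention is needed: by bond order is meant the Wiberg bond order in the IAO basis, by charge the IAO charge, at B3LYP-D3(BJ)/def2-SVP on the data set's geometries. For the two former double bonds the calculation gives a bond order of 1.13 for C1-C6 at the transition state and a bond order of 1.27 for C7-N2. On the two new bonds: the bond order of N2-C1 at the transition state, 0.22, is smaller than that of C7-C6, 0.48. On the share of its change that each has made: C7-C6 stands at 50% of its change in bond order at the transition state, and N2-C1 stands at 23% of its change in bond order. On their average: the two forming bonds have made 37% of their change in bond order on average. The calculation also gives a synchronicity of 0.63 at the transition state. The charges on the carbon pair are -0.29 e on C6 at the transition state and 0.18 e on C1. Those on the imine pair are -0.71 e on N2 and 0.25 e on C7.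

Next the energies, with their convention: the level is B3LYP-D3/TZVP in the gas phase and the energies are given in electronic energy, unless something else is named; a barrier is counted from the separate reactants, each as the data set optimised it on its own. The RGD1 data set reports no path followed from this saddle point at a DFT level; it assigned the saddle point to this reaction with a trained classifier; the energies, at B3LYP-D3/TZVP, are the set's own, and the bond orders and charges are ours, at B3LYP-D3(BJ)/def2-SVP on the set's geometries. For the forward direction the calculation gives a 53.3 kcal/mol barrier in electronic energy at B3LYP-D3/TZVP in the gas phase (above the separate reactants, each as the data set optimised it on its own). Between the two sides it gives a reaction energy of -5.1 kcal/mol in electronic energy at B3LYP-D3/TZVP in the gas phase (between the molecules of the two sides, each as the data set optimised it on its own). For the way back it gives a reverse barrier of 58.4 kcal/mol in electronic energy at B3LYP-D3/TZVP in the gas phase (above the product as the data set optimised it on its own).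

The verdicts follow, item by item. On the carbon-carbon distance: the blind forecast of 2.05 Å for C7-C6 at the transition state was 0.08 Å too long, which counts as a hit. On the nitrogen-carbon distance: the forecast of 2.35 Å for N2-C1 was 0.08 Å too long, which counts as a hit. On the position of the saddle point: the blind forecast that the transition state would be central does not hold: this is an early transition state. On the height of the barrier: the blind forecast of 36.0 kcal/mol for the barrier in electronic energy at B3LYP-D3/TZVP in the gas phase (above the separate reactants, each as the data set optimised it on its own) was 17.3 kcal/mol too low.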